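`COC(OC)[C@@H:2]1[CH2:1][C@@H:9]2[CH:6]=[CH:3][C@H:11]1[CH:5]=[CH:7]2`

What has to be made and broken at C9-C1, C11-C2 and C2-C1 in `COC(OC)[C@@H:2]1[CH2:1][C@@H:9]2[CH:6]=[CH:3][C@H:11]1[CH:5]=[CH:7]2>>COC(OC)[CH:2]=[CH2:1].[cH:9]1[cH:6][cH:3][cH:11][cH:5][cH:7]1`?

The step drawn here, read from left to right, is a retro-Diels-Alder loss of an alkene from a bicyclooctadiene to an arene.

C9-C1 and C11-C2 break. These two bonds tie the saturated bridge to the remainder of the reactant. C2-C1 rises to a double bond. Between atoms that are unjoined in the reactant, no bond forms.

What does the reactant look like around these bonds? It is a bicyclic diene with C9 and C11 as its bridgeheads, each bearing one hydrogen. Three bridges join them. One runs through C1 and C2 and is saturated, one runs through C6 and C3 with C6-C3 drawn double, and one runs through C5 and C7 with C5-C7 drawn double. Each pair of bridges makes a six-membered ring.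

What sits at the reacting atoms? C1 is a methylene group, bonded to the bridgehead C9. C2 is bonded to the bridgehead C11 and bears one hydrogen and a dimethoxymethyl group, a carbon with two methoxy groups and one hydrogen of its own. C3, C5, C6 and C7 each bear one hydrogen and carry no substituent.

What is new in the products? The saturated bridge has left as an alkene with a methylene end at C1, and C2 is now an alkene carbon bearing its hydrogen and the dimethoxymethyl group. The other six carbons, C9, C6, C3, C11, C5 and C7, are now a benzene ring, in which all six ring bonds are drawn alike.

Both barriers are electronic energies in the gas phase, counted from the reactant at its lowest located minimum, on geometries from B3LYP-D3(BJ)/def2-SVP. This step's barrier reads 32.4 kcal/mol at M06-2X/def2-TZVP and 35.4 kcal/mol at ωB97M-V/def2-TZVP, a move by +3.0 kcal/mol. Of its class 112 steps are computed alike: for them that move has a median of +3.2 kcal/mol, and eight of ten lie between +2.9 kcal/mol and +3.5 kcal/mol: this step lies inside that span. A next step of this class computed alike: its barrier at M06-2X/def2-TZVP plus the class's median, give or take 0.3 kcal/mol, is what to expect at ωB97M-V/def2-TZVP: it held in eight of ten or more of these steps. For this step too the sum came within the allowance: 35.6 kcal/mol, 0.2 kcal/mol from its barrier at ωB97M-V/def2-TZVP; without the median added the miss is 3.0 kcal/mol; this step is one of the 112 steps counted.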